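The question is which bonds change in the step `C[C:7](=O)[O:5]/[C:8](C)=[CH:3]\[C:4](c1ccc(C#N)cc1)=[O:2]>>C[C:7](=O)[O:2]/[C:4](c1ccc(C#N)cc1)=[CH:3]\[C:8](C)=[O:5]`, and what barrier it has.

The step drawn here, read from left to right, is a 1,5-shift of an acyl group between the two oxygens of an enol ester of a 1,3-dicarbonyl compound.

In the reactant, C7 is the carbonyl carbon of an acetyl group: it bears a methyl group, a doubly bonded oxygen and a single bond to O5. O5 links that acetyl group to C8, which bears a second methyl group and is doubly bonded to C3. C3 bears one hydrogen and is singly bonded to C4. C4 is a carbonyl carbon, doubly bonded to O2, and it bears a phenyl ring with a cyano group in the para position. As drawn, O5 and C4 stand on the same side of the C3-C8 double bond.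

The reactant thus holds two different oxygens at the ends of one chain: O5, with two single bonds, and O2, with one double bond. The chain between them runs through C8, C3 and C4.

At C7, O2-C7 forms and O5-C7 breaks. In the same step, C4-C3 rises to a double bond and C8-O5 rises to a double bond, while O2-C4 drops to a single bond and C3-C8 drops to a single bond. The two methyl groups, the ring and the cyano group keep their bonds, and C3 keeps its hydrogen.

The product `C[C:8](=[O:5])/[CH:3]=[C:4](\[O:2][C:7](C)=O)c1ccc(C#N)cc1` has the acetyl group on O2, and C4 now bears O2, the ring and a double bond to C3. C8 is now a carbonyl carbon with O5 as its doubly bonded oxygen, and it bears its methyl group.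

Electronic energies in the gas phase, barriers from the reactant at its lowest located minimum; both levels on geometries from B3LYP-D3(BJ)/def2-SVP.

At M06-2X/def2-TZVP this step's barrier is 16.0 kcal/mol, at ωB97M-V/def2-TZVP 13.9 kcal/mol: a move by -2.1 kcal/mol.

Over 160 steps of the class, computed alike, that change has a median of -2.1 kcal/mol; its middle eight tenths run from -2.6 kcal/mol to -1.7 kcal/mol: this step lies inside that span.

In eight of ten or more of these steps the class's median, added to the barrier at M06-2X/def2-TZVP, gave the barrier at ωB97M-V/def2-TZVP to within 0.5 kcal/mol: on a next step of the class computed alike allow for that much.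

On this step itself 16.0 kcal/mol with the median added gives 13.9 kcal/mol, 0.0 kcal/mol from the 13.9 kcal/mol at ωB97M-V/def2-TZVP: within that allowance.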